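What does the transition state of this step look like, and how high is its barrier?

Let us begin with what a forecaster had in hand. It saw the structures, the bonds that change, the level, the medium and the question. It saw no number of the calculation: no energy, no length, no bond order. So we start where it started, with the drawing.

The step on the board is `Fc1cccc([C:3]#[N+:1][O-:2])c1.CC(=O)[C:5]#[CH:7]>>CC(=O)[c:5]1[c:3](-c2cccc(F)c2)[n:1][o:2][cH:7]1`. As drawn, from left to right, this step is a 1,3-dipolar cycloaddition of a nitrile oxide to an alkyne. Partner A is `[O-:2][N+:1]#[C:3]c1cccc(F)c1`, which bears N1, O2 and C3, and partner B is `[CH:7]#[C:5]C(C)=O`, which bears C5 and C7.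

Now read the atoms one by one. In partner A, C3 carries the aryl ring with its fluorine, and N1 sits between C3 and O2, with a positive formal charge on N1 and a negative one on O2. In partner B, C5 carries the acetyl group, C7 carries the terminal hydrogen, and a triple bond joins the two. Across the arrow, two bonds must form: C3-C5 and O2-C7. They close a ring of five atoms in the product, running C3, N1, O2, C7 and C5. The acetyl group stays on C5, the aryl ring stays on C3, and C7 keeps its hydrogen. C3-N1 and C5-C7, drawn as triple bonds on the left, are ring bonds on the right.

From here on, the forecaster had only its own reasoning. The forecaster reasoned that the stiff linear alkyne would push the barrier up and that the acetyl group would pull it back down. It guessed one figure for the barrier from those two effects. It reasoned that a strongly exothermic step should have an early transition state with long forming bonds. The forecaster reasoned that C3-C5 should be the shorter of the two at the transition state because the carbon end of this dipole should bond sooner. It expected O2-C7 to form later and to stay longer.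

Now to the calculation, and we start at the top of the path. The saddle point there has a single imaginary frequency of 421i cm-1. Its first forming bond comes out with C3-C5 at 2.31 Å at the transition state. The forecast of 2.20 Å for C3-C5 turned out 0.11 Å too short, which counts as a hit. The second forming bond comes out with O2-C7 at 2.15 Å. The forecast of 2.55 Å for O2-C7 turned out 0.40 Å too long. The guess that C3-C5 would be the shorter forming bond did not hold. For comparison, the finished ring has C3-C5 at 1.44 Å at the product end of the path and O2-C7 at 1.33 Å. Of the stretching of the two forming bonds in the imaginary mode, C3-C5 makes up 58%, and of the stretching of the two forming bonds in the imaginary mode, O2-C7 makes up 42%.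

Lengths are one measure of a bond, and bond orders are another. Before we use them, note that bond orders are Wiberg bond orders in the IAO basis and charges are IAO charges, at B3LYP-D3(BJ)/def2-SVP. The saddle point has a C3-C5 bond order of 0.23 at the transition state and an O2-C7 bond order of 0.26. Partner A shows an N1-O2 bond order of 1.40 and a C3-N1 bond order of 2.12, while partner B shows a C5-C7 bond order of 2.53. C3-C5 has covered 19% of the way to its product bond order, and O2-C7 has covered 21% of the way to its product bond order. On average the two forming bonds stand at 20% of their change in bond order. The blind forecast that the transition state would be early holds: the saddle point is early.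

Let us look at the pair of forming bonds once more. The calculation assigns a synchronicity of 0.94 at the transition state, and at the transition state, O2-C7 and C3-C5 are about equally far along. Along the path the bonds change in one stage.

The frontier orbitals of the separate partners deserve a look too. Partner A has the HOMO of partner A at -6.7 eV at B3LYP-D3(BJ)/def2-SVP and the LUMO of partner A at -1.8 eV at B3LYP-D3(BJ)/def2-SVP. Partner B has the HOMO of partner B at -7.4 eV at B3LYP-D3(BJ)/def2-SVP and the LUMO of partner B at -1.8 eV at B3LYP-D3(BJ)/def2-SVP. Pairing them across the two molecules, the gap from the HOMO of partner B to the LUMO of partner A at B3LYP-D3(BJ)/def2-SVP, 5.6 eV, is larger than the gap from the HOMO of partner A to the LUMO of partner B at B3LYP-D3(BJ)/def2-SVP, 4.9 eV. Next comes the charge: partner A has given up 0.05 e of charge at the transition state, and partner B has taken up 0.05 e of charge at the transition state.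

That leaves the energies, which were your second question. Unless something else is named, an energy here is an electronic energy at ωB97M-V/def2-TZVP on geometries from B3LYP-D3(BJ)/def2-SVP in the gas phase and a barrier is counted from the separated molecules. Bending each partner into its saddle-point shape has a price: the electronic distortion energy of partner A at B3LYP-D3(BJ)/def2-SVP in the gas phase, 17.2 kcal/mol, is larger than that of partner B, 6.1 kcal/mol. Against that price stands an electronic interaction energy of -16.9 kcal/mol between the two distorted partners at the transition state at B3LYP-D3(BJ)/def2-SVP in the gas phase. Over the whole step, the calculation arrives at a reaction energy of -85.1 kcal/mol between the separate, relaxed molecules of the two sides, in electronic energy at ωB97M-V/def2-TZVP//B3LYP-D3(BJ)/def2-SVP in the gas phase.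

Finally, the height of the barrier itself. With the saddle point and the minima on both sides kept as optimised at B3LYP-D3(BJ)/def2-SVP, the barrier in electronic energy above the separated molecules in the gas phase comes to 6.3 kcal/mol at B3LYP-D3(BJ)/def2-SVP, 8.9 kcal/mol at B3LYP-D3(BJ)/def2-TZVP, 11.5 kcal/mol at M06-2X/6-311+G(d,p), 6.5 kcal/mol at PBE0-D3(BJ)/def2-SVP and 10.1 kcal/mol at ωB97M-V/def2-TZVP. The blind forecast of 12.0 kcal/mol for the barrier in electronic energy above the separated molecules at ωB97M-V/def2-TZVP//B3LYP-D3(BJ)/def2-SVP in the gas phase turned out 1.9 kcal/mol too high, which counts as a hit.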